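`[CH:5]#[N+:4][O-:8].C[C:9](C)=[CH2:6]`

Notes on one swap at C5. The first member joins `[CH:5]#[N+:4][O-:8]` and `[CH2:6]=[C:9](C)C` to give `C[C:9]1(C)[CH:5]=[N:4][O:8][CH2:6]1`. The second carries a 2-chlorophenyl ring in place of the hydrogen: `[O-:8][N+:4]#[C:5]c1ccccc1Cl` meets that alkene and gives `C[C:9]1(C)[CH2:6][O:8][N:4]=[C:5]1c1ccccc1Cl`. Reading the drawings, C5 is the carbon end of the dipole, bonded to N4, and O8 is its oxygen end. In the alkene, C9 bears two methyl groups and C6 is the methylene end. Two bonds form, C5-C9 and O8-C6, and the product has a five-membered ring. The group that varies sits directly on C5, an atom that gains a bond. Its new partner is C9, the carbon with the two methyl groups.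

The forecaster reasoned that the hydrogen member would reach its transition state with little distortion of either partner because nothing would stand in the way of C5 on its approach to C9. The forecaster argued that bending C5 out of line would cost the 2-chlorophenyl member more because conjugation with the ring would be partly lost. The forecaster thought the ortho chlorine would press on the two methyl groups of C9 as the new bond closes. The forecaster concluded that the hydrogen member would have the lower barrier, and it guessed a size for the gap.

First the convention: unless something else is named, an energy here is an electronic energy at ωB97M-V/def2-TZVP on geometries from B3LYP-D3(BJ)/def2-SVP in the gas phase, and a barrier is counted from the separated molecules. The blind forecast that the hydrogen member would have the lower barrier does not hold: the barrier in electronic energy above the separated molecules at ωB97M-V/def2-TZVP//B3LYP-D3(BJ)/def2-SVP in the gas phase for the 2-chlorophenyl member, 17.1 kcal/mol, is lower than that for the hydrogen member, 18.6 kcal/mol. As for the size of the gap, the blind forecast of 2.5 kcal/mol for the gap by which the hydrogen member would lie below the other, both barriers taken in electronic energy above the separated molecules at ωB97M-V/def2-TZVP//B3LYP-D3(BJ)/def2-SVP in the gas phase, came out 4.0 kcal/mol too large. Between the two members, the barrier in electronic energy above the separated molecules at ωB97M-V/def2-TZVP//B3LYP-D3(BJ)/def2-SVP in the gas phase of the 2-chlorophenyl member lies 1.5 kcal/mol below that of the hydrogen member.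

Now each member's transition state, starting from the atom that was changed. For the bonds and atoms, the bond orders are of Wiberg's kind, in the IAO basis and the charges are IAO charges, at B3LYP-D3(BJ)/def2-SVP. The bonds to ask about are C5-C9, at the changed atom, and then O8-C6, at the other end of the dipole. The two members are about the same in the share of its change in bond order that C5-C9 has made, the share of its change in bond order that O8-C6 has made, the charge on O8, the charge on C9 and the charge on C6, all at the transition state. On C5 itself, where the group sits, the charge on C5 at the transition state of the hydrogen member, -0.15 e, is more negative than that at the transition state of the 2-chlorophenyl member, 0.00 e. For the place on the path, the transition state is early in both members.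

At the end of the step, the reaction energy in electronic energy between the separate, relaxed molecules of the two sides at ωB97M-V/def2-TZVP//B3LYP-D3(BJ)/def2-SVP in the gas phase for the hydrogen member, -46.2 kcal/mol, and that for the 2-chlorophenyl member, -45.3 kcal/mol, are about the same. One more pair of barriers for later: the barrier in electronic energy above the separated molecules at B3LYP-D3(BJ)/def2-SVP in the gas phase for the hydrogen member, 14.1 kcal/mol, is higher than that for the 2-chlorophenyl member, 12.7 kcal/mol.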